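Notes to self on one change in a nitrone cycloaddition. The reaction as drawn: `C1C[N+:5]([O-:4])=[CH:3]C1.CN(C)C(=O)C[C:7]#[CH:9]>>CN(C)C(=O)C[C:7]1=[CH:9][O:4][N:5]2CCC[C@H:3]21`. The nitrone `[O-:4][N+:5]1=[CH:3]CCC1` has a five-membered ring, with C3 bearing one hydrogen and joined to N5, which bears O4. On the alkyne, C9 bears only its hydrogen and C7 bears a methylene. C3-C7 and O4-C9 form, which closes a new five-membered ring on the C3-N5 edge. C3-N5 drops to a single bond, and C7-C9 is drawn triple in the alkyne and double in the product.

The two alkynes differ only beyond that methylene. In `C#CCC(=O)N(C)C` it carries the dimethylcarbamoyl group, and in `C#CCCOC` it carries the methoxymethyl group. So the changed group sits on no reacting atom but on an atom next to one.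

The forecaster reasoned that either group could act on the alkyne only weakly, through saturated carbon. It thought that anything pulling electron density out of the alkyne would help the nitrone a little. The forecaster judged the amide carbonyl to be the stronger pull and to sit nearer C7 than the ether oxygen. It expected the ether to leave the alkyne much like a plain hydrocarbon alkyne. It pictured the amide oxygen making a small electrostatic contact with the nitrone, and it thought a distant ether could not offer as much. The forecaster expected the dimethylcarbamoyl member to have the lower barrier, and it guessed a figure for the gap.

Unless the sentence names something else, read every energy as electronic energy at ωB97M-V/def2-TZVP on geometries from B3LYP-D3(BJ)/def2-SVP in the gas phase and every barrier as measured from the separated molecules. The blind forecast that the dimethylcarbamoyl member would have the lower barrier holds: the barrier in electronic energy above the separated molecules at ωB97M-V/def2-TZVP//B3LYP-D3(BJ)/def2-SVP in the gas phase for the methoxymethyl member, 16.8 kcal/mol, is higher than that for the dimethylcarbamoyl member, 11.6 kcal/mol. In the calculation, the barrier in electronic energy above the separated molecules at ωB97M-V/def2-TZVP//B3LYP-D3(BJ)/def2-SVP in the gas phase of the dimethylcarbamoyl member lies 5.2 kcal/mol below that of the methoxymethyl member. The blind forecast of 1.5 kcal/mol for the gap by which the dimethylcarbamoyl member would lie below the other, both barriers taken in electronic energy above the separated molecules at ωB97M-V/def2-TZVP//B3LYP-D3(BJ)/def2-SVP in the gas phase, came out 3.7 kcal/mol too small.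

Now the transition states, where the reacting atoms form a ring of five atoms in each member. Charges are IAO charges and bond orders are Wiberg bond orders in the IAO basis, at B3LYP-D3(BJ)/def2-SVP. The bonds to ask about are the two new ones, C3-C7 at the substituted alkyne carbon and O4-C9 at the terminal one. At the transition state of the dimethylcarbamoyl member, C3-C7 and O4-C9 are about equally far along. At the transition state of the methoxymethyl member, C3-C7 and O4-C9 are about equally far along. On position along the path, the transition state is early in both members. The two members are about the same in the mean share of their change in bond order that the two forming bonds have made, the charge on C3, the charge on O4, the charge on C7, the charge on C9 and the synchronicity, all at the transition state.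

The step ends in `CN(C)C(=O)CC1=CON2CCC[C@@H]12` for the dimethylcarbamoyl member and in `COCCC1=CON2CCC[C@@H]12` for the methoxymethyl member. At that end of the path, the reaction energy in electronic energy between the separate, relaxed molecules of the two sides at ωB97M-V/def2-TZVP//B3LYP-D3(BJ)/def2-SVP in the gas phase for the methoxymethyl member, -48.2 kcal/mol, is higher than that for the dimethylcarbamoyl member, -50.4 kcal/mol. For a second reading of the same pair, the barrier in electronic energy above the separated molecules at B3LYP-D3(BJ)/def2-SVP in the gas phase for the methoxymethyl member, 11.4 kcal/mol, is higher than that for the dimethylcarbamoyl member, 5.9 kcal/mol.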